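The bonds to make in `C[C:4]#[N+:5][CH2-:7].CS[C:3](C)=[CH2:6]>>CS[C@:3]1(C)[C:4](C)=[N:5][CH2:7][CH2:6]1` are C4-C3 and C7-C6; none has to break outright, and C3-C6 drops to a single bond. As drawn, from left to right, this step is a 1,3-dipolar cycloaddition of a nitrile ylide to an alkene. The nitrile ylide `[CH2-:7][N+:5]#[C:4]C` carries a methyl group on C4, which is triply bonded to the positively charged N5, and N5 holds C7, a methylene carbon with the negative charge. The alkene `[CH2:6]=[C:3](C)SC` has a bare methylene end at C6, while C3 carries a methyl group and a methylthio group. The product `CS[C@@:3]1(C)[CH2:6][CH2:7][N:5]=[C:4]1C` has a new five-membered ring of C3, C4, N5, C7 and C6, with a carbon-nitrogen double bond between C4 and N5 and no formal charge. C3 now bears its methyl and methylthio groups and two ring bonds, and it is a stereocentre, drawn in one configuration. Counted from the separated molecules: electronic energies, gas phase, geometries from B3LYP-D3(BJ)/def2-SVP throughout. Between B3LYP-D3(BJ)/def2-SVP and ωB97M-V/def2-TZVP this step's barrier moves by +3.2 kcal/mol: from 2.5 kcal/mol to 5.7 kcal/mol. Of its class 105 steps are computed alike: for them that move has a median of +2.7 kcal/mol, and eight of ten lie between +2.2 kcal/mol and +3.2 kcal/mol: this step lies at the upper edge of that span. Take the barrier at B3LYP-D3(BJ)/def2-SVP of a next step computed alike and add the median of its class; the barrier at ωB97M-V/def2-TZVP should lie within 0.5 kcal/mol of that: it held in eight of ten or more of these steps. Left as it stands, this step's 2.5 kcal/mol at B3LYP-D3(BJ)/def2-SVP lies 3.2 kcal/mol from its barrier at ωB97M-V/def2-TZVP; the class's median added gives a sum of 5.2 kcal/mol, 0.5 kcal/mol away: within the allowance. This step is not among the 105 steps counted.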